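Which bonds are made and broken in the step `FC(F)(F)[C:2]#[N+:9][S-:4].C[C:5](C)=[N:3]C(F)(F)F>>C[C:5]1(C)[C:2](C(F)(F)F)=[N:9][S:4][N:3]1C(F)(F)F`, what stands at its reacting atoms, and how far do two calculations of this step lie apart?

Two bonds have to be made, C2-C5 and S4-N3, and none has to be broken. The step drawn here, read from left to right, is a 1,3-dipolar cycloaddition of a nitrile sulfide to an imine. This way round is one of two ways in which these two partners could add; calculation alone does not settle which way such partners take in an experiment.

The nitrile sulfide `FC(F)(F)[C:2]#[N+:9][S-:4]` is a chain of three atoms, C2, N9 and S4. C2 carries a trifluoromethyl group and is joined to N9 by a triple bond as drawn. N9 bears a formal positive charge and S4, the end of the chain, bears a formal negative charge and no substituent. The imine `C[C:5](C)=[N:3]C(F)(F)F` has a double bond between C5 and N3. C5 carries two methyl groups, and N3 carries a trifluoromethyl group. Neither molecule has a hydrogen on any of these atoms.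

The new bond C2-C5 joins the carbon end of the nitrile sulfide to the carbon of the imine, and the new bond S4-N3 joins the sulfur end to the imine nitrogen. The product `C[C:5]1(C)[C:2](C(F)(F)F)=[N:9][S:4][N:3]1C(F)(F)F` is a five-membered ring of two carbons, two nitrogens and one sulfur, and it carries no formal charge. Its ring atoms run C5, C2, N9, S4, N3 in turn. C2-N9 is a double bond here, and C5-N3 drops to a single bond. On the product side C5 has four neighbours: the two methyl carbons, C2 and N3.

Electronic energies in the gas phase are used throughout; one set of geometries, optimised at B3LYP-D3(BJ)/def2-SVP, serves both levels; a reaction energy is the difference between the separate, relaxed molecules of the two sides. At B3LYP-D3(BJ)/def2-SVP this step's reaction energy is -33.5 kcal/mol; at B3LYP-D3(BJ)/def2-TZVP it is -28.8 kcal/mol; the shift is +4.7 kcal/mol. Among the 69 steps counted for this class, the median shift is +5.1 kcal/mol and eight of ten fall between +3.6 kcal/mol and +6.6 kcal/mol; not among those counted, this step lies inside that span. With a further step of this class in hand, the class's rule gives that step's reaction energy at B3LYP-D3(BJ)/def2-TZVP as the one at B3LYP-D3(BJ)/def2-SVP plus 5.1 kcal/mol, with a margin of 1.5 kcal/mol, that span's farthest reach from its median; the margin tells how well the one level can stand in for the other in this class, not how accurate either is. Worked on this step, -33.5 kcal/mol plus 5.1 kcal/mol makes -28.4 kcal/mol; at B3LYP-D3(BJ)/def2-TZVP the calculation gives -28.8 kcal/mol, a gap of 0.4 kcal/mol, inside the margin. With the geometries unchanged, a better level, ωB97M-V/def2-TZVP, gives this step a reaction energy of -42.8 kcal/mol.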